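Which groups sit on or next to the reacting atoms of `c1ccc([C:10]([CH:2]=[C:1]=[O:9])=[O:4])cc1.CCC[CH:7]=[O:5]>>CCC[C@H:7]1[O:4][C:10](c2ccccc2)=[CH:2][C:1](=[O:9])[O:5]1`? C10 carries a phenyl ring and a ketone oxygen, O4, and its third bond runs to C2, a carbon with one hydrogen. C2 is double-bonded to C1, and C1 is double-bonded to O9, so C2, C1 and O9 form a ketene with a benzoyl group on C2. In the other reactant, butanal, C7 carries a propyl chain, one hydrogen and a double bond to O5.

What has to connect to what? The product `CCC[C@@H:7]1[O:5][C:1](=[O:9])[CH:2]=[C:10](c2ccccc2)[O:4]1` has a six-membered ring of four carbons and two oxygens. Read round from C7, the ring runs to O4, C10, C2, C1 and O5, and O5 is bonded back to C7. Two bonds in this ring are new, and they join the two reactants: O4-C7 and C1-O5. The aldehyde's C7 and O5 thus bridge the ends of the stretch O4, C10, C2, C1.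

What becomes of the other bonds? No bond breaks as drawn. The double bonds of the reactants are redrawn: in the product C10 has its double bond to C2, and C1 stands between C2, O5 and its doubly bonded O9. O4 and O5 each hold two single bonds to carbon, and C7 carries the propyl chain, one hydrogen and both oxygens.

And the substituents? The phenyl ring stays on C10 and the propyl chain on C7. C7 is the one stereocentre of the product, and C2 keeps its hydrogen.

What does this step cost? Energies are electronic, at B3LYP-D3(BJ)/def2-SVP; the barrier is counted from the complex of the two partners; each number in a solvent rests on single points at the gas-phase geometries and is set against the gas phase; 0.5 kcal/mol or less counts as about the same. The calculation finds a barrier of 5.7 kcal/mol in the gas phase for this step.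

For acetonitrile, the conductor-like model raises the barrier by 1.8 kcal/mol; SMD raises it by 0.9 kcal/mol. For toluene, the conductor-like model raises the barrier by 0.9 kcal/mol; SMD lowers it by 0.1 kcal/mol: the second counts as about the same as in the gas phase. Of the two solvents in the conductor-like model, acetonitrile gives the higher barrier, by 0.9 kcal/mol.

Charges are IAO charges. The labelled atoms are the ketene atoms C1, C2 and O9, the ketone carbon C10 with its oxygen O4, and the aldehyde carbon C7 with its oxygen O5, and at them O4-C7 forms, C1-O5 forms, C10-C2 rises to a double bond, O4-C10 drops to a single bond, C2-C1 drops to a single bond and C7-O5 drops to a single bond. The labelled atoms bear about as much charge, whatever its sign, at the transition state as at the reactant end of the path. In every 100 steps computed alike whose labelled atoms bear about as much charge, signs aside, at the transition state, acetonitrile in the conductor-like model lowers the barrier in 46, raises it in 18 and leaves it about the same in 36: this step belongs to the 18 with the higher barrier; in SMD acetonitrile raises this step's barrier.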